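`Cl[C:7]#[N+:1][O-:5].C[C:6]1=[CH:9]CCC1=O`

Chlorine sits on C7, the carbon of the nitrile oxide `Cl[C:7]#[N+:1][O-:5]`, and no other substituent is present in that molecule: C7 is triply bonded to N1, which bears a positive formal charge, and N1 carries O5, which bears a negative formal charge. The partner `C[C:6]1=[CH:9]CCC1=O` is a cyclopentenone with a methyl group on its double bond. C6 carries this methyl group and is bonded to the carbonyl carbon of the ring. C9, the other end of the double bond, carries one hydrogen and is bonded to a ring methylene group. A second methylene group links that one to the carbonyl carbon, so the ring closes with five carbon atoms.

The reaction joins the chain C7, N1, O5 of the nitrile oxide to the two alkene carbons of the enone, and at the transition state the reacting atoms form a ring of five atoms. C7-C9 forms and O5-C6 forms in the same step. C7-N1 drops to a double bond, and C9-C6 drops to a single bond.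

The product `C[C@:6]12C(=O)CC[C@H:9]1[C:7](Cl)=[N:1][O:5]2` is bicyclic: a new five-membered ring made of C6, C9, C7, N1 and O5 shares the atoms C6 and C9 with the carbocycle, which is now a cyclopentanone. Chlorine stays on C7, a ring carbon between C9 and N1. The methyl group stays on C6, whose four neighbours are this methyl group, O5, C9 and the carbonyl carbon. The carbonyl group stands beside C6, outside the new ring. C9 keeps its hydrogen and its bond to the ring methylene group. As drawn, C6 and C9 are both stereocentres.

A card of this reaction's class is counted over 34 reactions that we have computed ourselves, each with a path that joins its two ends; each is, as drawn, a 1,3-dipolar cycloaddition of a nitrile oxide to an alkene; all of them pair a nitrile oxide with a cyclic enone, come from parent structures in which the group on the nitrile oxide's carbon and the group on the double-bond carbon beside the carbonyl carbon of the cyclopentenone are varied, and have 10 to 12 non-hydrogen atoms in all. A barrier counts from the separated molecules; all energies are electronic, at ωB97M-V/def2-TZVP//B3LYP-D3(BJ)/def2-SVP in the gas phase. The card's median barrier is 12.2 kcal/mol, and eight of ten of its barriers lie between 8.8 kcal/mol and 15.0 kcal/mol. As an estimate for a member left out, the median of the others has a mean absolute error of 2.3 kcal/mol; for 41% of the members it lies within two kcal/mol. Made without this reaction, the estimate is 12.3 kcal/mol. The calculation gives a barrier of 9.7 kcal/mol. This barrier lies inside the span in which eight of ten of the card's barriers lie. The estimate came out 2.6 kcal/mol too high, a miss about as large as the card's mean error of 2.3 kcal/mol. At the saddle point, for C7-C9 the card's middle eight tenths run from 2.11 Å to 2.26 Å, the card's estimate is 2.21 Å, the calculated length 2.24 Å; for O5-C6 the card's middle eight tenths run from 2.16 Å to 2.56 Å, the card's estimate is 2.30 Å, the calculated length 2.52 Å. By how far its bonds have changed, this is an early transition state.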